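How high is the barrier for this molecule? Let us answer that by working forward from the drawing, with the numbers left until the shape is clear.

Here is the molecule: `CCOc1c(Cc2ccccc2)[c:6]([CH3:8])[n:7](-[c:5]2[c:2]([CH3:4])cc(Br)c[n:3]2)[n:1]1`. The neural network potential OrbMol v2 supplied both geometries and energies.

Now read the structure atom by atom. A pyrazole ring carries an ethoxy group and a benzyl group, and its atom N7 holds the link to the other ring. N7 is bonded to C6 and N1 within that ring. A pyridine ring carries a bromine atom, and its atom C5 takes the far end of the link. C5 is bonded to C2 and N3 within that ring. The ethoxy group, the benzyl group and the bromine atom all sit away from the link and simply ride along. Start and end are drawn alike, with no bond made or broken, and all the action belongs to N7-C5. What happens here is a rotation about the bond linking two aromatic rings, by way of the flat form.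

The next thing to read is what stands at the edges of that bond. Of the four atoms beside the axis, C6 bears a methyl group, N1 is bare, C2 bears a methyl group and N3 is bare.

The drawing leaves several matters open. How far apart do the ring planes stand at each stage? Which atoms meet during the passage? How near do they come? Does the link itself stretch, and does the angle at C5 open?

Take these in turn, following the path from start to end. The angle between the two ring planes is about 40° in the first minimum, 1° in the transition state and about 40° in the second minimum. The torsion angle C6-N7-C5-C2 is -179° in the transition state. At the transition state C6 faces N3 and N1 faces C2.

For the contacts, note that H8 belongs to the methyl group on C6, and H4 belongs to the methyl group on C2. Where C6 passes N3, the nearest approach is H8···N3 at 2.59 Å. On the edge where N1 faces C2, the closest contact at the transition state is N1···H4 at 2.52 Å.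

The link and its angle complete the picture. N7-C5 keeps the value 1.41 Å from start to end, and the angle N7-C5-C2 passes from 121° through 123° in the transition state to 121°.

Now we can return to your question, with the geometry in hand. Gas-phase electronic energy is meant, counted from the starting minimum. The path from the first minimum to the second crosses a saddle point 2.2 kcal/mol above the start. The path started from a single starting conformer. End minus start comes to 0.1 kcal/mol, and the two count as level.

A word on the source of these figures. The potential approximates ωB97M-V with def2-TZVPD.

One last boundary applies to this walk, and it concerns the other way round. Only this passage was computed, not the one that brings C6 past C2.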